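Look at what sits on the reacting atoms in `CC(=O)Oc1cccc([C:1]#[N+:8][S-:2])c1.Br[C:5]#[CH:7]>>CC(=O)Oc1cccc(-[c:1]2[n:8][s:2][c:5](Br)[cH:7]2)c1`. C1 carries a benzene ring, and that ring has an acetate ester group in the meta position. C1 is joined to N8, which has the formal plus charge, and N8 is joined to S2, which has the formal minus charge. On the alkyne, C5 carries the bromine and C7 carries the hydrogen. Two bonds form, C1-C7 and S2-C5. The product has a five-membered ring with nitrogen and sulfur side by side, the bromine on the carbon next to sulfur and the aryl group on the carbon next to nitrogen.

The step drawn here, read from left to right, is a 1,3-dipolar cycloaddition of a nitrile sulfide to an alkyne.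

How high is the climb to the saddle point? What becomes of that figure when the kind of energy changes, and what becomes of it when the method changes on the same geometries?

The level is ωB97M-V/def2-TZVP//B3LYP-D3(BJ)/def2-SVP in the gas phase and the energies are given in electronic energy, unless something else is named; a barrier is counted from the separated molecules. On that footing the calculation gives a barrier in electronic energy above the separated molecules at ωB97M-V/def2-TZVP//B3LYP-D3(BJ)/def2-SVP in the gas phase that comes to 11.1 kcal/mol. With zero-point energy counted, the figure becomes a barrier in electronic energy with zero-point energy above the separated molecules at ωB97M-V/def2-TZVP//B3LYP-D3(BJ)/def2-SVP in the gas phase that comes to 11.4 kcal/mol. Moving on to enthalpy, we arrive at a barrier in enthalpy above the separated molecules at ωB97M-V/def2-TZVP//B3LYP-D3(BJ)/def2-SVP in the gas phase that comes to 11.1 kcal/mol.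

The number a chemist wants for a rate is another one. It is the cost of reaching the saddle point at a given temperature with the thermal motions of the molecules counted in, the figure that goes into a rate expression. Taking the harmonic modes as they stand, the computed value is a barrier in free energy (harmonic, 1 atm) above the separated molecules at ωB97M-V/def2-TZVP//B3LYP-D3(BJ)/def2-SVP in the gas phase that comes to 22.6 kcal/mol. With the low modes handled differently, the step shows a barrier in free energy (low modes after Grimme, 1 atm) above the separated molecules at ωB97M-V/def2-TZVP//B3LYP-D3(BJ)/def2-SVP in the gas phase that comes to 23.3 kcal/mol. The standard state is the remaining choice. Harmonic modes then bring a barrier in free energy (harmonic, 1 M) above the separated molecules at ωB97M-V/def2-TZVP//B3LYP-D3(BJ)/def2-SVP in the gas phase that comes to 20.7 kcal/mol. The other low-mode treatment brings a barrier in free energy (low modes after Grimme, 1 M) above the separated molecules at ωB97M-V/def2-TZVP//B3LYP-D3(BJ)/def2-SVP in the gas phase that comes to 21.4 kcal/mol.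

Now hold the geometries fixed and change the method. The barrier in electronic energy above the separated molecules in the gas phase, always with the saddle point and the minima on both sides as optimised at B3LYP-D3(BJ)/def2-SVP, comes to 7.0 kcal/mol at B3LYP-D3(BJ)/def2-SVP, 14.2 kcal/mol at B3LYP/6-31G(d), 11.3 kcal/mol at M06-2X/6-31G(d), 6.8 kcal/mol at PBE0-D3(BJ)/def2-SVP and 11.1 kcal/mol at ωB97M-V/def2-TZVP. Three comparisons with the method that built the geometries remain. For the first, set against B3LYP-D3(BJ)/def2-SVP, B3LYP/6-31G(d)//B3LYP-D3(BJ)/def2-SVP raises the barrier, counted from the separated molecules, by 7.2 kcal/mol, both in electronic energy in the gas phase. For the second, set against B3LYP-D3(BJ)/def2-SVP, M06-2X/6-31G(d)//B3LYP-D3(BJ)/def2-SVP raises the barrier, counted from the separated molecules, by 4.3 kcal/mol, both in electronic energy in the gas phase. For the third, set against B3LYP-D3(BJ)/def2-SVP, PBE0-D3(BJ)/def2-SVP//B3LYP-D3(BJ)/def2-SVP moves the barrier, counted from the separated molecules, by 0.2 kcal/mol, which counts as about the same, both in electronic energy in the gas phase.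

Where does the step lead? The calculation reaches a reaction energy in electronic energy between the minima at the two ends of the path at B3LYP-D3(BJ)/def2-SVP in the gas phase that comes to -76.3 kcal/mol. The path ends with a reaction energy in electronic energy between the minima at the two ends of the path at ωB97M-V/def2-TZVP//B3LYP-D3(BJ)/def2-SVP in the gas phase that comes to -83.8 kcal/mol.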